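Read the drawing first: `CC(=O)O[c:6]1nc[cH:8][n:4][n:2]1.c1cc(C[C:1]#[CH:7])co1>>CC(=O)O[c:6]1nc[cH:8][cH:7][c:1]1Cc1ccoc1.[N:4]#[N:2]`. On the ring with three nitrogens, C6 carries the acetoxy group through its ester oxygen and stands between N2 and the third ring nitrogen, the one that stays in the ring. C8 carries a hydrogen and stands next to N4, and N2 and N4 are bonded to each other. On the other partner, C7 is the terminal alkyne carbon with its hydrogen, while C1 carries the methylene group that links the triple bond to the furan ring.

Which bonds must change? C6-C1 and C8-C7 form, and the two alkyne carbons bridge the ring across C6 and C8. C6-N2 and N4-C8 break, and the atoms N2 and N4 leave as `N#N`. The product `CC(=O)Oc1ncccc1Cc1ccoc1` has a new six-membered ring with one nitrogen, and on it the acetoxy group and the methylene group stand on neighbouring carbons.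

How many kinetic steps does all this take, and does anything stop on the way? The saddle point and the minima on both sides were optimised at B3LYP-D3(BJ)/def2-SVP, and every other level here is a single point on those geometries. The step drawn here, read from left to right, is a Diels-Alder reaction of a triazine or pyridazine with an alkyne in which dinitrogen leaves in the same kinetic step. From the saddle point the path followed at this level leads down to the aromatic ring and dinitrogen and passes the bicyclic adduct's geometry without stopping at a minimum.

How high is that saddle point, then, and how far does the number differ from level to level? Here the level is B3LYP-D3(BJ)/def2-SVP in the gas phase, energies are told in electronic energy and a barrier is measured from the separated molecules, save where something else is named.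

What does each change of level do to the barrier? First comes the level with the same basis set. With B3LYP-D3(BJ)/def2-SVP as the reference, B3LYP/def2-SVP//B3LYP-D3(BJ)/def2-SVP gives a barrier, counted from the separated molecules, that is 13.1 kcal/mol higher, in electronic energy in the gas phase. Then comes a change of basis set alone. With B3LYP-D3(BJ)/def2-SVP as the reference, B3LYP-D3(BJ)/def2-TZVP//B3LYP-D3(BJ)/def2-SVP gives a barrier, counted from the separated molecules, that is 5.6 kcal/mol higher, in electronic energy in the gas phase. The remaining level has a different functional and a different basis set. With B3LYP-D3(BJ)/def2-SVP as the reference, ωB97X-D/6-311+G(d,p)//B3LYP-D3(BJ)/def2-SVP gives a barrier, counted from the separated molecules, that is 7.1 kcal/mol higher, in electronic energy in the gas phase.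

What are the barriers themselves, in that same order of levels? The barrier in electronic energy above the separated molecules in the gas phase, always with the saddle point and the minima on both sides as optimised at B3LYP-D3(BJ)/def2-SVP, comes to 20.3 kcal/mol at B3LYP-D3(BJ)/def2-SVP, 33.4 kcal/mol at B3LYP/def2-SVP, 25.9 kcal/mol at B3LYP-D3(BJ)/def2-TZVP and 27.4 kcal/mol at ωB97X-D/6-311+G(d,p).

And the step as a whole, from the two starting molecules to the two products? The geometry's own level gives a reaction energy of -103.1 kcal/mol at B3LYP-D3(BJ)/def2-SVP in the gas phase, in electronic energy, between the separate, relaxed molecules of the two sides. In the same order of levels, next stands a reaction energy of -97.7 kcal/mol at B3LYP/def2-SVP//B3LYP-D3(BJ)/def2-SVP in the gas phase, in electronic energy, between the separate, relaxed molecules of the two sides. Then comes a reaction energy of -101.0 kcal/mol at B3LYP-D3(BJ)/def2-TZVP//B3LYP-D3(BJ)/def2-SVP in the gas phase, in electronic energy, between the separate, relaxed molecules of the two sides. The remaining level gives a reaction energy of -103.4 kcal/mol at ωB97X-D/6-311+G(d,p)//B3LYP-D3(BJ)/def2-SVP in the gas phase, in electronic energy, between the separate, relaxed molecules of the two sides.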